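The diene `[CH2:3]=[CH:1][C:5](=[CH2:6])C1CC1` carries a cyclopropyl group on C5, an inner carbon of its four-carbon chain; C1 bears only hydrogen, and C3 and C6 are the two methylene ends. In the second molecule, `O=C/[CH:8]=[CH:2]/Cl`, the double bond C2-C8 has a chlorine atom on C2 and an aldehyde group on C8, placed trans to each other as drawn. With labels on the reacting atoms the step is `C1CC1[C:5]([CH:1]=[CH2:3])=[CH2:6].O=C/[CH:8]=[CH:2]/Cl>>O=C[C@H:8]1[CH2:6][C:5](C2CC2)=[CH:1][CH2:3][C@@H:2]1Cl`. Two bonds form: C3-C2 is a new bond between one methylene end and the carbon that bears chlorine, and C6-C8 is a new bond between the other methylene end and the carbon that bears the aldehyde group. In the drawn structures C3-C1, C5-C6 and C2-C8 each drop to a single bond, while C1-C5 rises to a double bond. The product `O=C[C@H]1CC(C2CC2)=CC[C@@H]1Cl` is a cyclohexene that keeps the cyclopropyl group on the ring's double bond and has the aldehyde group and chlorine on neighbouring ring carbons. At the saddle point the reacting atoms form a ring of six atoms, the diene is s-cis, and the approach is endo. The saddle point and the minima on both sides were optimised at B3LYP-D3(BJ)/def2-SVP in the gas phase; every other level enters as a single point on those geometries. How high is the barrier of this step, and how does the number differ when the same structures are evaluated at another level? A convention is needed here: barriers are counted from the separated molecules; unless something else is named they are given in electronic energy, in the gas phase, at B3LYP-D3(BJ)/def2-SVP. Keeping the name of the functional and exchanging the basis set comes first: in electronic energy in the gas phase, the change from B3LYP-D3(BJ)/def2-SVP to B3LYP-D3(BJ)/6-31G(d)//B3LYP-D3(BJ)/def2-SVP moves the barrier, counted from the separated molecules, by 0.1 kcal/mol, which counts as about the same. Next comes the level that differs in both parts of its name: in electronic energy in the gas phase, the change from B3LYP-D3(BJ)/def2-SVP to ωB97M-V/def2-TZVP//B3LYP-D3(BJ)/def2-SVP raises the barrier, counted from the separated molecules, by 7.8 kcal/mol. As for the barriers themselves, in the same order of levels, the barrier in electronic energy above the separated molecules in the gas phase, always with the saddle point and the minima on both sides as optimised at B3LYP-D3(BJ)/def2-SVP, comes to 8.6 kcal/mol at B3LYP-D3(BJ)/def2-SVP, 8.5 kcal/mol at B3LYP-D3(BJ)/6-31G(d) and 16.4 kcal/mol at ωB97M-V/def2-TZVP.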